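Which bonds have to be made and broken in `C[N:8]1[C:4](=[O:10])[C:5](=[O:6])[CH:9]=[C:1]1c1ccco1>>C/[N:8]=[C:1](\c1ccco1)[CH:9]=[C:5]=[O:6].[C-:4]#[O+:10]`?

The step drawn here, read from left to right, is a loss of carbon monoxide from a pyrrole-2,3-dione to an imidoylketene.

Two bonds break, N8-C4 and C4-C5, and both of them end at C4. As drawn, no bond forms between atoms that were unbonded in the reactant; every other change is a change of bond order between atoms already joined.

The reactant is a single molecule built on a five-membered ring, whose atoms in sequence are N8, C4, C5, C9 and C1. Besides its two ring bonds, to C4 and C1, N8 bears a methyl group. C4 carries O10 as a carbonyl oxygen and C5 carries O6 in the same way, so the ring holds two carbonyl groups on adjacent carbons, and the one at C4 is an amide carbonyl on N8. C9 bears one hydrogen and is double-bonded to C1. C1 also bears a furyl group, attached through the carbon next to the furan oxygen, and this furan ring is drawn alike on both sides of the arrow.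

Breaking N8-C4 and C4-C5 opens the five-membered ring and leaves an open chain that runs from N8 through C1 and C9 to C5. In that chain N8-C1 rises to a double bond, which makes N8, still bearing its methyl group, an imine nitrogen. C9-C1 drops to a single bond, and C1 keeps the furyl group. C5-C9 rises to a double bond, and C9 keeps its hydrogen. C5, double-bonded to both C9 and O6, is the ketene carbon. C4 and O10 form the second product, carbon monoxide, drawn with a triple bond between them, a formal negative charge on C4 and a formal positive charge on O10.

Both barriers count from the reactant at its lowest located minimum, at B3LYP-D3(BJ)/def2-SVP, with geometries and harmonic frequencies of that level, as an ideal gas at 298.15 K and 1 atm; in this class one molecule passes through the saddle point. The Gibbs free energy of activation is the electronic barrier plus the changes in zero-point energy and thermal enthalpy, plus the entropy term, which is minus the temperature times the change in entropy. A correction of -5.2 kcal/mol leads from 46.4 kcal/mol in electronic energy to 41.2 kcal/mol in free energy. The entropy term alone comes to -2.4 kcal/mol: a single molecule keeps its translation and nearly all its rotation on the way to the saddle point. In the 176 reactions counted for this class the median correction is -4.8 kcal/mol, four in five from -5.5 kcal/mol to -4.2 kcal/mol; here it lies inside that range. A margin of 0.7 kcal/mol around the electronic barrier less 4.8 kcal/mol took in at least four in five of these reactions: keep it for a further reaction. Here: 46.4 kcal/mol less 4.8 kcal/mol leaves 41.6 kcal/mol, against 41.2 kcal/mol computed: 0.4 kcal/mol apart, inside the margin.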